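`[CH:8]#[N+:3][S-:7].CC[C:2](C1CC1)=[O:9]`

Ethyl and cyclopropyl groups flank the carbonyl carbon C2 of the ketone `CC[C:2](=[O:9])C1CC1`, and C2 is double-bonded to the oxygen O9. The nitrile sulfide `[CH:8]#[N+:3][S-:7]` is a three-atom chain with a hydrogen on its terminal carbon C8, a triple bond from C8 to N3, and the sulfur S7 on N3; N3 carries a formal positive charge and S7 a formal negative charge. The reaction as drawn is `[CH:8]#[N+:3][S-:7].CC[C:2](C1CC1)=[O:9]>>CC[C@:2]1(C2CC2)[S:7][N:3]=[CH:8][O:9]1`. As drawn, from left to right, this step is a 1,3-dipolar cycloaddition of a nitrile sulfide to a carbonyl group. Two bonds form: C8-O9 joins the carbon end of the chain to the ketone oxygen, and S7-C2 joins the sulfur end to the ketone carbon. The triple bond C8-N3 becomes a double bond, and O9-C2 drops to a single bond. The formal charges on N3 and S7 are gone in `CC[C@@:2]1(C2CC2)[O:9][CH:8]=[N:3][S:7]1`. New in that product is a five-membered ring of C2, S7, N3, C8 and O9, with C2 now a saturated carbon bearing ethyl, cyclopropyl, S7 and O9, and C8 holding its hydrogen between N3 and O9. Geometries from B3LYP-D3(BJ)/def2-SVP; on them electronic energies in the gas phase, barriers from the separated molecules. 14.3 kcal/mol at B3LYP/def2-SVP, 6.9 kcal/mol at B3LYP-D3(BJ)/def2-SVP: this step's barrier moves by -7.4 kcal/mol between the two. Among the 49 steps of its class computed alike the median move is -7.5 kcal/mol; between -8.9 kcal/mol and -5.9 kcal/mol lie eight of ten: this step lies inside that span. For a next step of this class computed alike: add the class's median to the barrier at B3LYP/def2-SVP and allow for 1.6 kcal/mol: in eight of ten or more of these steps the sum lay that near the barrier at B3LYP-D3(BJ)/def2-SVP. This step's own barriers, 14.3 kcal/mol at B3LYP/def2-SVP and 6.9 kcal/mol at B3LYP-D3(BJ)/def2-SVP, differ by 7.4 kcal/mol; once the median is added the distance is 0.1 kcal/mol (the sum: 6.8 kcal/mol): within the allowance. This step is itself among the 49 steps counted.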